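Let us start with what we can draw. On the board stand the azide `[N-:7]=[N+:9]=[N:8]c1ccc(Cl)cc1` and the alkene `[CH2:6]=[C:1](C)CC#N`. In the azide, N8 bears a phenyl ring with a chlorine para to it, N9 stands in the middle, and N7 is the bare terminal nitrogen. In the alkene, the double bond joins C1 and C6: C1 carries a methyl group and a cyanomethyl group, and C6 is a methylene end with nothing on it but hydrogens.

Either end of the azide can meet either end of the double bond, so we have a fork. One way is the substituted carbon at substituted nitrogen path, `Clc1ccc([N:8]=[N+:9]=[N-:7])cc1.C[C:1](CC#N)=[CH2:6]>>C[C@:1]1(CC#N)[N:8](c2ccc(Cl)cc2)[N:9]=[N:7][CH2:6]1`, where N8-C1 and N7-C6 form. The other way is the substituted carbon at terminal nitrogen path, `Clc1ccc([N:8]=[N+:9]=[N-:7])cc1.C[C:1](CC#N)=[CH2:6]>>C[C@:1]1(CC#N)[N:7]=[N:9][N:8](c2ccc(Cl)cc2)[CH2:6]1`, where N8-C6 and N7-C1 form. In both products C1-C6 and N8-N9 drop to a single bond. On both paths the reacting atoms form a ring of five atoms at the transition state.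

What would one expect from these structures alone? The forecaster reasoned, mistakenly, that N8 should be the electrophilic terminus of the azide and that N7 should be the nucleophilic one, whereas in an azide the substituted nitrogen is the nucleophilic end and the bare terminal nitrogen the electrophilic one. It reasoned that C6 should be the electron-rich carbon of the alkene and that C1 should prefer to accept electron density. The forecaster argued that the two polarities, as it had assigned them, would pair N8 with C6 and N7 with C1. The forecaster thought that the other pairing would put the aryl ring, the methyl group and the cyanomethyl group in each other's way at the bond between N8 and C1. The forecaster expected that the substituted carbon at terminal nitrogen path would have the lower barrier.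

Here the level is ωB97M-V/def2-TZVP//B3LYP-D3(BJ)/def2-SVP in the gas phase, energies are told in electronic energy and a barrier is measured from the separated molecules, save where something else is named. The blind forecast that the substituted carbon at terminal nitrogen path would have the lower barrier does not hold: the barrier in electronic energy above the separated molecules at ωB97M-V/def2-TZVP//B3LYP-D3(BJ)/def2-SVP in the gas phase on the substituted carbon at terminal nitrogen path, 19.1 kcal/mol, and that on the substituted carbon at substituted nitrogen path, 18.8 kcal/mol, are about the same.

Now we walk each path to its saddle point. By bond order is meant the Wiberg bond order in the IAO basis, by charge the IAO charge, at B3LYP-D3(BJ)/def2-SVP. For the path that joins N8 to C1, on average the two forming bonds stand at 36% of their change in bond order at the transition state of the substituted carbon at substituted nitrogen path. For the path that joins N8 to C6, on average the two forming bonds stand at 36% of their change in bond order at the transition state of the substituted carbon at terminal nitrogen path. As for the position along the way, the transition state is early in both paths.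

What of the gap between the two barriers? The barrier in electronic energy above the separated molecules at ωB97M-V/def2-TZVP//B3LYP-D3(BJ)/def2-SVP in the gas phase of the substituted carbon at substituted nitrogen path and that of the substituted carbon at terminal nitrogen path lie 0.3 kcal/mol apart, which counts as about the same. Put side by side, the substituted carbon at substituted nitrogen path and the substituted carbon at terminal nitrogen path lie too close to name a winner.

Next question: how do the two forming bonds keep pace with each other on each path? Here the synchronicity at the transition state of the substituted carbon at terminal nitrogen path, 0.98, is larger than that at the transition state of the substituted carbon at substituted nitrogen path, 0.85.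

Now we turn to the nitrogen ends of the azide at those saddle points. At the end that bears the aryl ring, the charge on N8 at the transition state of the substituted carbon at substituted nitrogen path, -0.21 e, is more negative than that at the transition state of the substituted carbon at terminal nitrogen path, -0.17 e. At the bare end, the charge on N7 at the transition state of the substituted carbon at substituted nitrogen path, -0.13 e, is more positive than that at the transition state of the substituted carbon at terminal nitrogen path, -0.17 e. The alkene carbons come next, and on the path that joins N8 to C1 we find C1 with a charge of 0.07 e at the transition state of the substituted carbon at substituted nitrogen path and C6 with a charge of -0.29 e. On the path that joins N8 to C6, the same two carbons appear as C1 with a charge of 0.02 e at the transition state of the substituted carbon at terminal nitrogen path and C6 with a charge of -0.26 e.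

Past the saddle points we come to the two rings themselves, and the reaction energy in electronic energy between the separate, relaxed molecules of the two sides at ωB97M-V/def2-TZVP//B3LYP-D3(BJ)/def2-SVP in the gas phase on the substituted carbon at terminal nitrogen path, -32.0 kcal/mol, is lower than that on the substituted carbon at substituted nitrogen path, -29.0 kcal/mol. One last line on the board: the barrier in electronic energy above the separated molecules at B3LYP-D3(BJ)/def2-SVP in the gas phase on the substituted carbon at terminal nitrogen path, 12.9 kcal/mol, and that on the substituted carbon at substituted nitrogen path, 12.2 kcal/mol, are about the same.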